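The step is drawn as `CC[CH:2]=[N+:9]=[N-:6].C1COC([C:4]#[CH:3])O1>>CC[C@H:2]1[N:9]=[N:6][C:4](C2OCCO2)=[CH:3]1`. On the left, C2 carries an ethyl group and one hydrogen and is bonded to N9 of the diazo group, whose end is N6. C3 is the terminal alkyne carbon. C4 carries a five-membered ring with two oxygens.

The step drawn here, read from left to right, is a 1,3-dipolar cycloaddition of a diazo compound to an alkyne.

Which bonds change as drawn? C2-C3 forms, N6-C4 forms, C2-N9 drops to a single bond, and C3-C4 drops to a double bond.

How high should the barrier be? From the structures one would expect the ethyl group on C2 to help a little. The forecaster reasoned that the acetal ring on C4 would leave the triple bond unconjugated and unactivated. The forecaster concluded that this pair would face a typical barrier for a diazo compound on a simple alkyne. It reasoned that an accessible terminal alkyne and a nucleophilic diazo carbon would trim that barrier a little.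

What should the reaction energy be? The forecaster reasoned that two pi bonds would be traded for two new sigma bonds. It expected energy to be released, and it thought the lost stabilisation of the dipole would take back some of that gain.

Now the climb itself. The level is ωB97M-V/def2-TZVP//B3LYP-D3(BJ)/def2-SVP in the gas phase, the energies are given in electronic energy and a barrier is counted from the complex of the two partners, unless something else is named. The calculation finds a 16.3 kcal/mol barrier in electronic energy above the complex of the two partners at ωB97M-V/def2-TZVP//B3LYP-D3(BJ)/def2-SVP in the gas phase. The blind forecast of 13.0 kcal/mol for the barrier in electronic energy above the complex of the two partners at ωB97M-V/def2-TZVP//B3LYP-D3(BJ)/def2-SVP in the gas phase lies 3.3 kcal/mol under the calculated value.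

Does the kind of energy change that answer? Zero-point energy comes next, with a 16.7 kcal/mol barrier in electronic energy with zero-point energy above the complex of the two partners at ωB97M-V/def2-TZVP//B3LYP-D3(BJ)/def2-SVP in the gas phase. In enthalpy the saddle point carries a 15.5 kcal/mol barrier in enthalpy above the complex of the two partners at ωB97M-V/def2-TZVP//B3LYP-D3(BJ)/def2-SVP in the gas phase. Harmonic free energy brings a 19.7 kcal/mol barrier in free energy (harmonic, 1 atm) above the complex of the two partners at ωB97M-V/def2-TZVP//B3LYP-D3(BJ)/def2-SVP in the gas phase. Treating the low modes after Grimme gives an 18.2 kcal/mol barrier in free energy (low modes after Grimme, 1 atm) above the complex of the two partners at ωB97M-V/def2-TZVP//B3LYP-D3(BJ)/def2-SVP in the gas phase.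

The standard state names the reference concentration of each dissolved species, the amount per litre at which its free energy is counted. On the molar standard state the harmonic count shows a 19.7 kcal/mol barrier in free energy (harmonic, 1 M) above the complex of the two partners at ωB97M-V/def2-TZVP//B3LYP-D3(BJ)/def2-SVP in the gas phase.

What do other levels make of the same structures? Keeping the structures of the saddle point and of the minima on both sides as B3LYP-D3(BJ)/def2-SVP gave them, the barrier in electronic energy above the complex of the two partners in the gas phase is 15.2 kcal/mol at B3LYP-D3(BJ)/def2-SVP, 16.3 kcal/mol at M06-2X/6-311+G(d,p), 17.1 kcal/mol at ωB97X-D/6-311+G(d,p), 17.9 kcal/mol at ωB97X-D/def2-TZVP and 16.3 kcal/mol at ωB97M-V/def2-TZVP.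

Last comes a surrounding continuum. At B3LYP-D3(BJ)/def2-SVP, in electronic energy, a conductor-like polarizable continuum model of toluene in place of the gas phase moves the barrier, counted from the complex of the two partners, by 0.5 kcal/mol: the two values count as about the same. Turning to the other solvent, at B3LYP-D3(BJ)/def2-SVP, in electronic energy, a conductor-like polarizable continuum model of acetonitrile in place of the gas phase moves the barrier, counted from the complex of the two partners, by 1.0 kcal/mol: the two values count as about the same.

Where does the step lead? The path closes with a -57.4 kcal/mol reaction energy in electronic energy between the minima at the two ends of the path at ωB97M-V/def2-TZVP//B3LYP-D3(BJ)/def2-SVP in the gas phase. The blind forecast of -46.0 kcal/mol for the reaction energy in electronic energy between the minima at the two ends of the path at ωB97M-V/def2-TZVP//B3LYP-D3(BJ)/def2-SVP in the gas phase lies 11.4 kcal/mol over the calculated value.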